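Start with what the forecaster could see, and what it could not. It had the two drawn molecules, the product, the bonds that change, and the question; it had no number of any kind. You are in the same position for a moment, so look at the drawing with me: `CN(C)/[CH:2]=[CH:1]/[CH:7]=[CH2:3].C=C[CH:9]=[O:8]>>C=C[C@@H:9]1[CH2:3][CH:7]=[CH:1][C@@H:2](N(C)C)[O:8]1`. To fix the names, partner A is `[CH2:3]=[CH:7]/[CH:1]=[CH:2]/N(C)C`, which bears C1, C2, C3 and C7, and partner B is `C=C[CH:9]=[O:8]`, which bears O8 and C9.

What can you read off the structures? The chain of partner A runs C2, C1, C7, C3, and C2 carries the dimethylamino group. Partner B offers its carbonyl group, C9 and O8, and keeps its vinyl group on C9. C3-C9 forms and C2-O8 forms, so a ring closes. The product ring has six members, one of them oxygen, and O8 is joined there to the carbon that bears the nitrogen. C3-C7 drops to a single bond, C1-C2 drops to a single bond, and C9-O8 drops to a single bond. C7-C1 rises to a double bond.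

Now the forecast. The forecaster reasoned that the dimethylamino group would push electron density along the chain to C3. It thought that C3 would therefore be the nucleophilic end. The forecaster judged that C9 should be its electrophilic counterpart and, probably mistakenly, that the neighbouring vinyl group made it more so (such conjugation usually makes a carbonyl carbon less electrophilic). From this it expected C3-C9 to be the more developed contact at the saddle point, and it expected C2-O8 to remain much longer. The forecaster argued that so good a pairing should make the climb an easy one for a cycloaddition. It concluded that the transition state should be early, since only one bond would be substantially made there.

What does the optimised saddle point look like? The reacting atoms form a ring of six atoms, in the exo arrangement. Take the carbon-carbon contact: the optimised structure has a C3-C9 distance of 1.94 Å at the transition state. The forecast of 2.05 Å for C3-C9 is 0.11 Å longer than the calculated value and counts as a hit. And the contact to oxygen? There the geometry shows a C2-O8 distance of 2.21 Å. On this second length, the forecast of 2.65 Å for C2-O8 is 0.44 Å longer than the calculated value. For scale, the finished ring has a C3-C9 distance of 1.53 Å at the product end of the path and a C2-O8 distance of 1.43 Å.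

How far have the bonds come? You need a convention before you can ask that: by bond order is meant the Wiberg bond order in the IAO basis, by charge the IAO charge, at B3LYP-D3(BJ)/def2-SVP. With that settled, the bond order of C3-C9 at the transition state, 0.53, is larger than that of C2-O8, 0.21. Expressed as progress, C3-C9 has covered 54% of the way to its product bond order at the transition state, and C2-O8 has covered 23% of the way to its product bond order. The course of the path is simple to describe: the path has a single stage, and along the path C2-O8 lags behind C3-C9. Averaging over both contacts, the two forming bonds have made 39% of their change in bond order on average at the transition state. As to where the saddle point lies on the way, the blind forecast that the transition state would be early holds: the transition state is early.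

Which way does charge move between the two molecules? In the calculation, partner A has given up 0.36 e of charge at the transition state. You can follow it on the oxygen, which goes from O8 with a charge of -0.40 e at the reactant end of the path to O8 with a charge of -0.56 e at the transition state. The frontier orbitals point in one direction as well: the gap from the HOMO of partner B to the LUMO of partner A at B3LYP-D3(BJ)/def2-SVP, 6.9 eV, is larger than the gap from the HOMO of partner A to the LUMO of partner B at B3LYP-D3(BJ)/def2-SVP, 3.0 eV.

Only now do you need energies, and they need their convention too: the level is ωB97M-V/def2-TZVP//B3LYP-D3(BJ)/def2-SVP in the gas phase and the energies are given in electronic energy, unless something else is named; a barrier is counted from the separated molecules. What does it cost to bring the two molecules into shape? The decomposition is carried out at the level of the geometry, and there the 25.2 kcal/mol of electronic energy to distort partner A, the 17.2 kcal/mol of electronic energy to distort partner B and the electronic interaction energy of -29.1 kcal/mol between them add up to the barrier of 13.3 kcal/mol in electronic energy above the separated molecules at B3LYP-D3(BJ)/def2-SVP in the gas phase. Look next at the far end of the path, where the ring is closed: the calculation finds a -22.6 kcal/mol reaction energy in electronic energy between the separate, relaxed molecules of the two sides at ωB97M-V/def2-TZVP//B3LYP-D3(BJ)/def2-SVP in the gas phase. How high is the climb itself? It comes out as a 16.4 kcal/mol barrier in electronic energy above the separated molecules at ωB97M-V/def2-TZVP//B3LYP-D3(BJ)/def2-SVP in the gas phase. The blind forecast of 12.0 kcal/mol for the barrier in electronic energy above the separated molecules at ωB97M-V/def2-TZVP//B3LYP-D3(BJ)/def2-SVP in the gas phase lies 4.4 kcal/mol under the calculated value.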